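`N#CC[C:9]1=[C:1](C(F)(F)F)[C@@H:3]2CC[C@H:2]1[C:6]2=[O:7]`

On the starting ketone a trifluoromethyl group sits on C1 and a cyanomethyl group, a methylene carrying the cyano group, sits on C9, and these two carbons share the ring double bond in `N#CC[C:9]1=[C:1](C(F)(F)F)[C@@H:3]2CC[C@H:2]1[C:6]2=[O:7]>>N#CC[C:9]1=[CH:2]CC[CH:3]=[C:1]1C(F)(F)F.[C-:6]#[O+:7]`. Next to that double bond stand two ring carbons, each bearing one hydrogen: C3 is joined to C1, and C2 is joined to C9. A chain of two methylene groups links C3 and C2 on one side. On the other side the ketone carbon C6, double-bonded to O7, links the same two atoms and carries no further group. For a bench chemist the drawing comes down to this one carbonyl carbon held between C3 and C2. C3-C6 breaks and C2-C6 breaks, and C6 leaves with O7 as carbon monoxide, drawn with a triple bond between the two atoms. In the ring that stays, C3-C1 rises to a double bond, C9-C2 rises to a double bond, and C1-C9 drops to a single bond. The new organic product is a diene with its two double bonds on either side of that single bond, and C3 and C2 now each bear one hydrogen, one ring methylene and a double bond.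

We have computed 53 reactions of this reaction's class ourselves and counted them into a card (the numbers of one class's reactions, counted together); as drawn, each of them is a cheletropic loss of carbon monoxide from a cyclic ketone to a diene; all of them start from a norborn-2-en-7-one with hydrogen or a methoxy, methoxycarbonyl, methyl, phenyl or trifluoromethyl group on a double-bond carbon of the ring; their size: 14 to 20 non-hydrogen atoms in all. Among the card's reactions the group on the other double-bond carbon changes. Energies are electronic energies at ωB97M-V/def2-TZVP//B3LYP-D3(BJ)/def2-SVP in the gas phase; a barrier counts from the minimum at the reactant end of the path. From 36.0 kcal/mol to 39.9 kcal/mol run the middle eight tenths of the card's barriers; the median of all is 37.9 kcal/mol. The card checks itself: one member is left out and estimated by the median of the rest, and so each in turn; the mean miss is 1.2 kcal/mol, and 81% of the members are met within two kcal/mol. The estimate for this reaction is 37.9 kcal/mol: the median of the members beside it. Calculated, this reaction's barrier is 36.2 kcal/mol. This barrier lies inside the span in which eight of ten of the card's barriers lie. By 1.7 kcal/mol the estimate is too high: a miss larger than the card's mean error, 1.2 kcal/mol. Of the two breaking bonds the card counts, in each reaction, the shorter and the longer; at the saddle point, the card has the shorter breaking bond (C3-C6 here) between 2.03 Å and 2.10 Å in eight of ten reactions and estimates 2.07 Å; calculated: 2.05 Å; the card has the longer breaking bond (C2-C6 here) between 2.11 Å and 2.23 Å in eight of ten reactions and estimates 2.14 Å; calculated: 2.13 Å.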